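Which bonds have to be made and broken in `FC(F)(F)[C@@H:3]([CH:2]=[CH2:9])[O:1][C:8](C(F)(F)F)=[NH:5]>>FC(F)(F)/[CH:3]=[CH:2]/[CH2:9][NH:5][C:8](C(F)(F)F)=[O:1]`? As drawn, from left to right, this step is a [3,3]-sigmatropic rearrangement of an allylic imidate to an amide (the Overman type). Read the two sides atom by atom: N5-C9 is the new bond, and O1-C3 is lost. What is the molecule on the left? It is the allylic imidate: O1 links C3 to C8, and C8 is double-bonded to N5, which bears one hydrogen. What sits on C3? You find a hydrogen, a trifluoromethyl group and a vinyl group, made up of C2 and the methylene end C9, and C3 is a stereocentre. C8 bears a trifluoromethyl group of its own. And on the right? You have the amide, with O1 as the carbonyl oxygen on C8 and N5 linking C8 to C9. C8-O1 rises to a double bond, and N5-C8 drops to a single bond. In the carbon chain, C3-C2 rises to a double bond, and C2-C9 drops to a single bond. That new double bond is drawn trans, with the trifluoromethyl group on C3 and C9 on opposite sides. C3 on the right bears one hydrogen and is a stereocentre no longer. C9 on the right is a methylene carbon bonded to C2 and N5. Electronic energies in the gas phase are used throughout; one set of geometries, optimised at B3LYP-D3(BJ)/def2-SVP, serves both levels; by reaction energy is meant the difference between the reactant and the product, each at its lowest located minimum. For this step the calculation gives a reaction energy of -21.3 kcal/mol at B3LYP-D3(BJ)/def2-SVP and of -20.1 kcal/mol at B3LYP-D3(BJ)/def2-TZVP: a shift of +1.2 kcal/mol. Among the 279 steps counted for this class, the median shift is +1.6 kcal/mol and eight of ten fall between +0.6 kcal/mol and +2.5 kcal/mol; among those counted, this step lies inside that span. As to a further step of the class, the estimate of the reaction energy at B3LYP-D3(BJ)/def2-TZVP is the value at B3LYP-D3(BJ)/def2-SVP plus 1.6 kcal/mol; 1.0 kcal/mol is the margin, that span's farthest reach from its median; that margin is on the change of level alone. For this step the rule yields -21.3 kcal/mol plus 1.6 kcal/mol, that is -19.7 kcal/mol; the value computed at B3LYP-D3(BJ)/def2-TZVP is -20.1 kcal/mol, a gap of 0.4 kcal/mol, inside the margin.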